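`C[C@H](CC#N)[c:6]1[n:5][s:9][c:1](=O)[o:8]1`

On C6 of the ring sits a branched alkyl group: a stereogenic carbon that carries a methyl group, a hydrogen and a cyanomethyl arm. C1 carries a carbonyl oxygen. The step as drawn is `C[C@H](CC#N)[c:6]1[n:5][s:9][c:1](=O)[o:8]1>>C[C@H](CC#N)[C:6]#[N+:5][S-:9].O=[C:1]=[O:8]`. The step drawn here, read from left to right, is a loss of carbon dioxide from a 1,3,4-oxathiazol-2-one to a nitrile sulfide.

Walk round the five-membered ring of the starting material and you meet C6, N5, S9, C1 and O8, then C6 again. C6 has three neighbours: N5, O8 and the branched carbon of the side chain. C1 stands between S9 and O8 and holds the exocyclic oxygen, making it a carbonyl carbon with a sulfur on one side and an oxygen on the other. S9 has two neighbours, N5 and C1, and carries nothing else. O8 likewise has two, C1 and C6. Two carbons lie between C6 and the cyano group at the end of the arm. None of the cyano group's bonds changes, and neither does any bond of the stereogenic carbon.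

Two ring bonds break, C6-O8 and S9-C1, and the ring opens into two molecules. One is carbon dioxide: C1-O8 is drawn there as a double bond, and C1 now bears two double-bonded oxygens and nothing else. The other keeps the side chain on C6, and C6-N5 is drawn there as a triple bond. N5 carries a formal positive charge, and S9, now terminal and bonded to N5 alone, a formal negative charge.

Counted from the reactant at its lowest located minimum: electronic energies, gas phase, geometries from B3LYP-D3(BJ)/def2-SVP throughout. At B3LYP-D3(BJ)/def2-SVP this step's barrier is 34.4 kcal/mol, at B3LYP-D3(BJ)/def2-TZVP 33.8 kcal/mol: a move by -0.6 kcal/mol. For that change the class's median is -0.6 kcal/mol over 97 steps computed alike; eight of ten lie between -0.8 kcal/mol and -0.3 kcal/mol; this step lies inside that span. Add the class's median to a barrier at B3LYP-D3(BJ)/def2-SVP: in eight of ten or more of these steps the sum lay within 0.3 kcal/mol of the barrier at B3LYP-D3(BJ)/def2-TZVP; on a next step of the class allow for as much. On this step itself 34.4 kcal/mol with the median added gives 33.8 kcal/mol, 0.0 kcal/mol from the 33.8 kcal/mol at B3LYP-D3(BJ)/def2-TZVP: within that allowance.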